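A: In `Clc1ccccc1C[N:9](CCC[CH2:6][Br:5])[C@@H]1CN2CCC1CC2`, N9 carries three groups: an ortho-chlorobenzyl group, a bicyclic amine cage bonded through one of its ring carbons, and a four-carbon chain. The far end of that chain is C6, a methylene end that bears Br5.

B: And which bonds change?

A: The reaction as drawn is `Clc1ccccc1C[N:9](CCC[CH2:6][Br:5])[C@@H]1CN2CCC1CC2>>Clc1ccccc1C[N+:9]1([C@@H]2CN3CCC2CC3)CCC[CH2:6]1.[Br-:5]`. N9-C6 forms and C6-Br5 breaks.

A: The step is a displacement of bromide by an amine of the same chain, which closes a ring.

A: The drawn product holds a five-membered ring. It is a cation, and bromide is the anion beside it.

B: What would one expect from the structures alone?

A: The forecaster reasoned that turning a neutral molecule into a separated cation and anion would cost energy. It reasoned that the tether, the good leaving group and the primary carbon should offset part of that cost. The groups on N9 should work against the closure. The transition state should be late because charge separation is so costly. The forecaster expected a heavily stretched C6-Br5 bond, with bromide carrying much of a negative charge. N9-C6 should be fairly advanced but should stay clearly longer than a finished bond.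

B: What does the transition state look like?

A: The computed structure shows N9-C6 of length 2.00 Å and C6-Br5 at 2.58 Å at the saddle. For comparison, the computation gives C6-Br5 at 1.95 Å at the reactant end and N9-C6 measuring 1.52 Å at the path's end.

A: The blind guess of 2.05 Å for N9-C6 at the saddle point is 0.05 Å longer than the calculated value. For the leaving bromide, the guess of 2.60 Å for C6-Br5 is 0.02 Å longer than the calculated value.

B: How far has each bond changed there?

A: Wiberg bond orders were taken from GFN2-xTB. The transition state has an N9-C6 bond order of 0.37 at the transition state and a C6-Br5 bond order of 0.50.

B: How large is the barrier?

A: Both energies and geometries come from OrbMol v2 (a neural network potential). Barriers start from the path's first minimum, as gas-phase electronic energy, where nothing else is named. The calculation yields a barrier of 29.4 kcal/mol. The blind forecast of 23.0 kcal/mol for the barrier lies 6.4 kcal/mol under the calculated value. The path was followed from a single starting conformer.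

B: And the two sides of the step?

A: This step carries a 4.3 kcal/mol reaction energy between the two end minima, where the products lie together as an ion pair. The potential mimics ωB97M-V in def2-TZVPD. The reaction energy is uphill only because nothing solvates the ions in the gas phase: in a polar solvent such a ring closure runs downhill, to the ammonium salt.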